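Start with what the drawing itself settles. In `[OH:6][CH2:3]c1ccc(Br)cc1` the carbon C3 carries the hydroxyl oxygen O6, the hydrogen H3 and the bromophenyl ring, and H6 sits on O6. In `[CH2:8]=[N:1]C` the carbon C8 is double-bonded to N1, and N1 carries a methyl group. The reaction as drawn is `Brc1ccc([CH2:3][OH:6])cc1.C[N:1]=[CH2:8]>>Brc1ccc([CH:3]=[O:6])cc1.C[NH:1][CH3:8]`.

As drawn, from left to right, this step is an uncatalysed transfer of two hydrogens from an alcohol to an imine.

What must change? H3-C3 and O6-H6 break, while H3-C8 and H6-N1 form. C3-O6 rises to a double bond, and C8-N1 drops to a single bond.

What could one foresee from this alone? The forecaster pictured both hydrogens moving at once through a cyclic arrangement. The forecaster thought that the ring at C3 should ease the departure of H3. The forecaster reasoned that two strong bonds would be partly broken with little charge separation to stabilise the saddle point. The forecaster concluded that this saddle point should be hard to reach. The forecaster argued that hydrogenating the carbon-nitrogen double bond should release more energy than dehydrogenating the alcohol would cost. It inferred that the exchange should run downhill.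

Any number needs a convention before it can be trusted: energies are given in electronic energy at ωB97M-V/def2-TZVP//B3LYP-D3(BJ)/def2-SVP in the gas phase and a barrier is counted from the separated molecules, unless something else is named. How high is the saddle point, then? The calculation arrives at a 26.6 kcal/mol barrier in electronic energy above the separated molecules at ωB97M-V/def2-TZVP//B3LYP-D3(BJ)/def2-SVP in the gas phase. The blind forecast of 34.0 kcal/mol for the barrier in electronic energy above the separated molecules at ωB97M-V/def2-TZVP//B3LYP-D3(BJ)/def2-SVP in the gas phase lies 7.4 kcal/mol over the calculated value.

Is that bare figure what the step costs? The next term to ask about is the zero-point energy, and with it comes a 24.6 kcal/mol barrier in electronic energy with zero-point energy above the separated molecules at ωB97M-V/def2-TZVP//B3LYP-D3(BJ)/def2-SVP in the gas phase.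

The enthalpy of activation is the difference in heat content between the saddle point and the separated molecules at constant pressure, with zero-point and thermal energy included. For this step that quantity appears as a 23.9 kcal/mol barrier in enthalpy above the separated molecules at ωB97M-V/def2-TZVP//B3LYP-D3(BJ)/def2-SVP in the gas phase.

What does free energy say? The harmonic treatment yields a 36.3 kcal/mol barrier in free energy (harmonic, 1 atm) above the separated molecules at ωB97M-V/def2-TZVP//B3LYP-D3(BJ)/def2-SVP in the gas phase. Does the handling of the low modes matter? The Grimme treatment yields a 37.2 kcal/mol barrier in free energy (low modes after Grimme, 1 atm) above the separated molecules at ωB97M-V/def2-TZVP//B3LYP-D3(BJ)/def2-SVP in the gas phase. And the standard state? The harmonic value becomes a 34.4 kcal/mol barrier in free energy (harmonic, 1 M) above the separated molecules at ωB97M-V/def2-TZVP//B3LYP-D3(BJ)/def2-SVP in the gas phase. The Grimme value becomes a 35.3 kcal/mol barrier in free energy (low modes after Grimme, 1 M) above the separated molecules at ωB97M-V/def2-TZVP//B3LYP-D3(BJ)/def2-SVP in the gas phase.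

Where does the step lead? The path closes with a -5.0 kcal/mol reaction energy in electronic energy between the minima at the two ends of the path at B3LYP-D3(BJ)/def2-SVP in the gas phase. The calculation also reports a -3.6 kcal/mol reaction energy in electronic energy between the minima at the two ends of the path at ωB97M-V/def2-TZVP//B3LYP-D3(BJ)/def2-SVP in the gas phase. The two sides stand at a -10.0 kcal/mol reaction energy in electronic energy between the separate, relaxed molecules of the two sides at ωB97M-V/def2-TZVP//B3LYP-D3(BJ)/def2-SVP in the gas phase. The blind forecast of -8.0 kcal/mol for the reaction energy in electronic energy between the separate, relaxed molecules of the two sides at ωB97M-V/def2-TZVP//B3LYP-D3(BJ)/def2-SVP in the gas phase lies 2.0 kcal/mol over the calculated value and counts as a hit.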